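The step as drawn is `Clc1ccccc1-c1ccc[n:3]c1.C[C:2](=[O:7])[O:9][OH:6]>>Clc1ccccc1-c1ccc[n+:3]([O-:6])c1.C[C:2]([OH:7])=[O:9]`. As drawn, from left to right, this step is an oxidation of a pyridine at nitrogen to its N-oxide by a peracid.

On the left side stand two molecules. The first, `Clc1ccccc1-c1ccc[n:3]c1`, is a pyridine that carries a chlorophenyl group on a ring carbon one atom removed from the ring nitrogen N3, and the chlorine of that group lies on the carbon next to the link between the two rings. N3 bears no hydrogen and no formal charge. The second, the peracid `C[C:2](=[O:7])[O:9][OH:6]`, has a methyl group on its carbonyl carbon C2. C2 is joined to O7 by a double bond and to O9 by a single bond, O9 is joined to O6 through the peroxide link, and O6 bears the hydrogen H6.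

On the right side stand `[O-:6][n+:3]1cccc(-c2ccccc2Cl)c1` and acetic acid, `C[C:2](=[O:9])[OH:7]`. Two bonds are new on the product side: N3-O6, between the ring nitrogen and the outer peroxide oxygen, and H6-O7, between the hydrogen and the oxygen of the carbonyl group. Two bonds are gone: O6-O9 and O6-H6. C2-O7 drops to a single bond, and O9-C2 rises to a double bond. N3 now bears a formal positive charge and O6 a formal negative charge. O6 is the one atom that changes molecule, whereas H6 stands on O6 in the peracid and on O7 in the acid.

In this class two molecules become two others; energies, geometries and harmonic frequencies alike come from B3LYP-D3(BJ)/def2-SVP, gas phase; a reaction energy here is the product side's energy less the reactant side's, taken between the separate, relaxed molecules of the two sides. The correction of this step is +0.6 kcal/mol: its reaction energy is -25.3 kcal/mol in electronic energy and -24.7 kcal/mol with zero-point energy. Zero-point energy is what vibrations hold even at absolute zero: the correction is the product side's zero-point energy less the reactant side's. Class aside, over 2,071 computed steps in which two molecules become two others, none larger than 23 non-hydrogen atoms, the median of the corrections is +1.2 kcal/mol and four in five fall between -0.2 kcal/mol and +1.8 kcal/mol; so a step of no known class is estimated by its electronic reaction energy plus 1.2 kcal/mol, with 1.4 kcal/mol as the margin. A step run backwards has the opposite correction, though, so that estimate holds only for steps like those counted. Narrowed to this class (58 counted steps) the median correction is +0.6 kcal/mol and four in five fall between +0.5 kcal/mol and +0.7 kcal/mol; the step told here stands inside that range. The class's rule gives a further step's reaction energy with zero-point energy as its electronic reaction energy plus 0.6 kcal/mol, give or take 0.1 kcal/mol, as far as that range reaches from the median; such a margin covers the correction alone and says nothing of how accurate either reaction energy is. Here the rule by the count of molecules yields -24.1 kcal/mol and the calculation -24.7 kcal/mol: a gap of 0.6 kcal/mol, inside that rule's margin of 1.4 kcal/mol. With the class's median, -25.3 kcal/mol plus 0.6 kcal/mol, the estimate for this step, -24.7 kcal/mol, meets the computed value to the tenth; the nearer estimate is the class's.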